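Note to self, on what "the barrier" means for this one. Bonds to track in `COC[C-:7]([CH:2]=[CH2:3])[N+:8]#[C:6]C>>COC[C:7]1=[CH:2][CH2:3][C:6](C)=[N:8]1`: C6-C3 is the new bond, and as drawn nothing breaks. C2-C3 drops to a single bond, C7-C2 rises to a double bond, and C6-N8 goes from triple to double.

Now the left side, atom by atom. C7 carries the formal minus charge, the methoxymethyl group and the vinyl group made of C2 and C3. N8 carries the formal plus charge and links C7 to C6, and C6 carries a methyl group. The chain therefore runs C3, C2, C7, N8, C6, and its two ends meet. The product `COC[C:7]1=[CH:2][CH2:3][C:6](C)=[N:8]1` is a five-membered ring with one nitrogen. In that ring, C7 keeps the methoxymethyl group and is doubly bonded to C2, while C6 keeps the methyl group and is doubly bonded to N8.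

As drawn, from left to right, this step is a 1,5-electrocyclisation of a C-vinyl nitrile ylide.

Open points: how high is the barrier of this step? What becomes of that number when the geometries stay and the level changes? And where does the step end up?

Convention for these notes: energies are given in electronic energy at ωB97M-V/def2-TZVP//B3LYP-D3(BJ)/def2-SVP in the gas phase, unless something else is named, and a barrier is counted from the reactant at its lowest located minimum. On that footing, the step has a barrier of 10.1 kcal/mol in electronic energy above the reactant at its lowest located minimum at ωB97M-V/def2-TZVP//B3LYP-D3(BJ)/def2-SVP in the gas phase.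

One saddle point can carry several barrier numbers, so they need keeping apart. Here are the same structures across the levels. With the saddle point and the minima on both sides kept as optimised at B3LYP-D3(BJ)/def2-SVP, the barrier in electronic energy above the reactant at its lowest located minimum in the gas phase comes to 13.9 kcal/mol at B3LYP-D3(BJ)/def2-SVP, 13.3 kcal/mol at B3LYP/6-31G(d), 12.6 kcal/mol at B3LYP-D3(BJ)/def2-TZVP, 11.6 kcal/mol at ωB97X-D/6-311+G(d,p) and 10.1 kcal/mol at ωB97M-V/def2-TZVP.

Each shift has the level of the geometries as its reference, so take the comparisons one at a time. In electronic energy in the gas phase, the change from B3LYP-D3(BJ)/def2-SVP to B3LYP/6-31G(d)//B3LYP-D3(BJ)/def2-SVP moves the barrier, counted from the reactant at its lowest located minimum, by 0.6 kcal/mol, which counts as about the same. Next, in electronic energy in the gas phase, the change from B3LYP-D3(BJ)/def2-SVP to B3LYP-D3(BJ)/def2-TZVP//B3LYP-D3(BJ)/def2-SVP lowers the barrier, counted from the reactant at its lowest located minimum, by 1.3 kcal/mol. Then, in electronic energy in the gas phase, the change from B3LYP-D3(BJ)/def2-SVP to ωB97X-D/6-311+G(d,p)//B3LYP-D3(BJ)/def2-SVP lowers the barrier, counted from the reactant at its lowest located minimum, by 2.3 kcal/mol.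

Last open point: where the ring-forming path ends.

The step shows a reaction energy of -42.1 kcal/mol in electronic energy between the minima at the two ends of the path at B3LYP-D3(BJ)/def2-SVP in the gas phase.

The calculation finds a reaction energy of -51.5 kcal/mol in electronic energy between the minima at the two ends of the path at ωB97M-V/def2-TZVP//B3LYP-D3(BJ)/def2-SVP in the gas phase.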